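`C[C:9](=[O:7])[CH:6]=[C:4]=[O:8].C[CH:5]=[O:3]>>C[C:9]1=[CH:6][C:4](=[O:8])[O:3][C@H:5](C)[O:7]1`

`c1ccc(O[C:9]([CH:6]=[C:4]=[O:8])=[O:7])cc1.C[CH:5]=[O:3]>>C[C@@H:5]1[O:7][C:9](Oc2ccccc2)=[CH:6][C:4](=[O:8])[O:3]1`

The two reactions shown share their class: either one, taken from left to right as drawn, is a [4+2] cycloaddition of an alpha-oxoketene with a carbonyl compound to a 1,3-dioxin-4-one.

The single change between the two reactions is the group on C9: a methyl group in the methyl member and, in the phenoxy member, a phenoxy group joined to C9 through its oxygen atom. On the left-hand side each member has two separate molecules. One is the alpha-oxoketene, in which C9 carries the carbonyl oxygen O7 and is joined through C6 to the ketene carbon C4, which bears O8. The other is acetaldehyde, the same molecule in both members, with its carbonyl carbon C5 and carbonyl oxygen O3. The right-hand side of each member is one molecule, and it contains a six-membered ring with two oxygen atoms. The ring runs C9, C6, C4, O3, C5, O7. The bonds that the right-hand side has and the left-hand side has not are O7-C5 and C4-O3: two bonds form, in both members. Of the double bonds on the left-hand side, O7-C9 drops to a single bond, C5-O3 drops to a single bond and C6-C4 drops to a single bond, while C9-C6 rises to a double bond. No pair of bonded atoms is left unbonded. The changed group stands on C9 on both sides, an atom with two bonds that change, O7-C9 and C9-C6. Neither new bond ends on C9; O7, at one end of O7-C5, is next to it. On the right-hand side C9 is a ring atom and the group is a substituent on the ring.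

Both reaction energies are defined alike: the difference between the separate, relaxed molecules of the two sides, with the left-hand side subtracted; neither the kind of energy nor the medium changes: each number is an electronic reaction energy in the gas phase; the same structures, those optimised at B3LYP-D3(BJ)/def2-SVP, are used at both levels; a difference of 1.0 kcal/mol or less is too close to call; above that, the lower reaction energy is the more negative or less positive one.

Taken at B3LYP/def2-SVP, the reaction energy is -30.0 kcal/mol in the methyl member's case and -17.1 kcal/mol in the phenoxy member's; the methyl member's reaction energy is the lower of the two, by 12.9 kcal/mol.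

At B3LYP-D3(BJ)/def2-SVP the methyl member shows a reaction energy of -34.6 kcal/mol, the phenoxy member one of -22.0 kcal/mol: a difference of 12.6 kcal/mol, and the methyl member lies lower.

Subtracting the methyl member's reaction energy from the phenoxy member's gives the energy of a formal exchange: the phenoxy member's reaction forwards, the methyl member's backwards.

The step from B3LYP/def2-SVP to B3LYP-D3(BJ)/def2-SVP changes the reaction energy of the methyl member by -4.6 kcal/mol and that of the phenoxy member by -4.9 kcal/mol; the difference between the two changes by 0.3 kcal/mol, from +12.9 kcal/mol to +12.6 kcal/mol.

The count for this class covers 828 pairs built from 470 reactions: by size, reaction energies shift by 5.6 kcal/mol in the median and differences change by 0.5 kcal/mol; eight in ten differences change by no more than 1.1 kcal/mol; a lower member is named at B3LYP/def2-SVP in 572 pairs; at B3LYP-D3(BJ)/def2-SVP that member stays lower in 503, gives way in 1, and the call is too close in 68; this pair is one of the pairs counted for the class.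

On a further pair from this class, the difference at B3LYP/def2-SVP is kept as the estimate at B3LYP-D3(BJ)/def2-SVP, with 1.1 kcal/mol either way covering eight cases out of ten; the lower member stays the lower in 503 of 572 pairs that can be ranked; a difference changes by 0.5 kcal/mol in the median, a reaction energy on its own shifts by 5.6 kcal/mol: at least twice as much; the counts compare one setting with the other and give no verdict on either level.

In this pair the difference changes by 0.3 kcal/mol, within the rule's 1.1 kcal/mol; the methyl member stays the lower member, at B3LYP/def2-SVP and at B3LYP-D3(BJ)/def2-SVP.

How often such an estimate holds was counted on some computed cases of the class; for further cases it may hold less often.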